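`CC[C:7](=[CH2:4])[C:9](=[OH+])[C:3](C(F)(F)F)=[CH2:2]`

The question is which bonds between the labelled carbons C2, C3, C4, C7 and C9 have to be made and broken in `CC[C:7](=[CH2:4])[C:9](=[OH+])[C:3](C(F)(F)F)=[CH2:2]>>CC[C+:7]1[CH2:4][CH2:2][C:3](C(F)(F)F)=[C:9]1O`, and what each of these atoms bears on either side of the arrow.

The step drawn here, read from left to right, is a Nazarov cyclisation.

One bond has to be made, C4-C2, and it joins the two methylene ends of the reactant. No bond has to be broken outright, and the three other changes are changes of order. C4-C7, a double bond as drawn, drops to a single bond. C3-C2, also a double bond as drawn, drops to a single bond. C9-C3, a single bond as drawn, rises to a double bond.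

The reactant is an open-chain cation, a protonated divinyl ketone, whose five reacting carbons run in the sequence C4, C7, C9, C3, C2. The middle carbon, C9, bears no hydrogen and is drawn with a double bond to an oxygen, and that oxygen carries one hydrogen and the formal positive charge. C7 bears an ethyl group and C3 bears a trifluoromethyl group. C4 and C2 each carry two hydrogens and no other substituent, so the two arms of the cation differ in the ethyl and trifluoromethyl groups alone.

New in the product is a five-membered carbon ring, closed by C4-C2 and made up of C7, C4, C2, C3 and C9. C4 and C2 are now ring methylene groups, C9 bears a neutral hydroxyl group, and the formal positive charge stands on C7, next to its ethyl group.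

Counted from the reactant at its lowest located minimum: electronic energies, gas phase, geometries from B3LYP-D3(BJ)/def2-SVP throughout.

This step's barrier reads 15.2 kcal/mol at B3LYP/def2-SVP and 14.8 kcal/mol at B3LYP-D3(BJ)/def2-SVP, a move by -0.4 kcal/mol.

That move has a median of -1.5 kcal/mol in its class (130 steps computed alike) and runs from -2.3 kcal/mol to -0.6 kcal/mol in eight of ten: this step lies over the upper end of that span.

In eight of ten or more of these steps the class's median, added to the barrier at B3LYP/def2-SVP, gave the barrier at B3LYP-D3(BJ)/def2-SVP to within 0.9 kcal/mol: on a next step of the class computed alike allow for that much.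

For this step the sum did not come within the allowance: 13.7 kcal/mol, 1.1 kcal/mol from its barrier at B3LYP-D3(BJ)/def2-SVP; with nothing added the two barriers lie 0.4 kcal/mol apart; this step is one of the 130 steps counted.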